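Question: how far along its path does the saddle point of this ring closure lie, and where does that place the step among others of its class?

The drawn reaction, `CCC/[C:9]([CH:1]=[CH2:4])=[CH:7]/[CH:5]=[C:2]=O>>CCC[C:9]1=[CH:1][CH2:4][C:2](=O)[CH:5]=[CH:7]1`, puts a propyl group on C9, and the same atom carries the vinyl group made of C1 and C4. C4 is the methylene end of that vinyl group and bears two hydrogens and no substituent. C1, C7 and C5 each bear one hydrogen. C2 bears no hydrogen: it is the central carbon of the ketene group, doubly bonded to C5 on one side and to oxygen on the other.

The step drawn here, read from left to right, is a six-electron ring closure of a dienylketene to a cyclohexa-2,4-dienone.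

Answer, starting from the reactant, `[CH2:4]=[CH:1]/[C:9](=[CH:7]\[CH:5]=[C:2]=O)CCC`. Its reacting atoms form an open chain of six carbons, in the order C4, C1, C9, C7, C5, C2, with double bonds C1-C4, C7-C9 and C2-C5 separated by single bonds. The double bond C7-C9 is drawn with the propyl group trans to C5, which places C1 cis to C5. The two ends of the chain are C4 and C2.

The new bond is C2-C4, and it joins those two ends. It is the one bond that forms, and no bond on the list of changes breaks outright. The remaining changes run around the chain. C1-C4 drops to a single bond. C2-C5 drops to a single bond. C7-C9 drops to a single bond. C9-C1 rises to a double bond. C5-C7 rises to a double bond. No hydrogen moves, and the carbon-oxygen double bond stays in place as drawn.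

The product is `CCC[C:9]1=[CH:1][CH2:4][C:2](=O)[CH:5]=[CH:7]1`, a six-membered carbon ring. Going around it, the atoms are C2, C4, C1, C9, C7, C5. C2 is now a ketone carbon, flanked by C4 and C5. C4 is a ring methylene between C2 and C1. The propyl group still stands on C9, now a ring atom joined to C1 by a double bond and to C7 by a single bond.

Counted from the minimum at the reactant end of the path, the energies are electronic, at B3LYP-D3(BJ)/def2-SVP in the gas phase; how far a bond has come is measured by the share made of its change in Wiberg bond order from end to end of the path.

6.0 kcal/mol up to the saddle point, -31.2 kcal/mol from end to end of the path.

At the saddle point C2-C4 measures 2.21 Å (bond order 0.28).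

27%: so far the forming bond has come at the saddle point; over 94 steps of the class, computed alike, the median is 28%, and the middle eight tenths run from 25% to 29%: this step lies inside that span.

These steps split at their median reaction energy, -28.2 kcal/mol: the more downhill half has its saddle points at a median of 27%, the other half at 28%: in this class the two halves do not part clearly; this step is of the more downhill half.

Beside two other classes computed alike, from the most downhill on, each with its median reaction energy and the median of how far the bonds have come at its saddle points: a 1,3-dipolar cycloaddition of a nitrile sulfide to an alkene, 410 steps: -33.6 kcal/mol, 27%; this step's class, 94 steps: -28.2 kcal/mol, 28%; a [2+2] cycloreversion of a cyclobutanone to a ketene and an alkene, 32 steps: +22.7 kcal/mol, 52%. At the more reliable ωB97M-V/def2-TZVP the median reaction energy for the 1,3-dipolar cycloaddition of a nitrile sulfide to an alkene would be about -44 kcal/mol in place of -33.6 kcal/mol.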